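`C[Se@:4](=[O:7])[CH2:1][CH:5]1CCCC1`

Looking at the reacting atoms first: Se4 carries a methyl group, the doubly bonded oxygen O7 and the methylene carbon C1, and C1 sits on C5, a ring carbon that bears H5. The reaction as drawn: `C[Se@:4](=[O:7])[CH2:1][CH:5]1CCCC1>>C[Se:4][OH:7].C1CC[C:5](=[CH2:1])C1`. As drawn, from left to right, this step is a selenoxide syn elimination. Left side, one molecule, `C[Se@:4](=[O:7])[CH2:1][CH:5]1CCCC1`: a cyclopentane with a methylene arm ending in a methyl selenoxide, the selenium drawn as a stereocentre. Right side, two molecules. The first, `C[Se:4][OH:7]`, has a methyl group and a hydroxyl group on Se4, the hydroxyl group being O7 with the former H5. The second, `[CH2:1]=[C:5]1CCCC1`, is methylenecyclopentane, a five-membered carbon ring with a methylene end. New on the product side is H5-O7: H5 passes from C5 to O7. Gone are H5-C5 and C1-Se4. C5-C1 rises to a double bond, and Se4-O7 drops to a single bond. Reaction energies are differences between the separate, relaxed molecules of the two sides; the comparison is of electronic energies in the gas phase; one set of geometries, optimised at B3LYP-D3(BJ)/def2-SVP, serves both levels. For this step the calculation gives a reaction energy of -1.0 kcal/mol at M06-2X/def2-TZVP and of -0.4 kcal/mol at ωB97M-V/def2-TZVP: the reaction energy shifts by +0.6 kcal/mol. Over 99 counted steps of this class, the shift has its median at +1.0 kcal/mol; +0.6 kcal/mol to +1.4 kcal/mol holds eight of ten; this step, one of those counted, lies at the lower end of that span. Given a further step of the class, its reaction energy at M06-2X/def2-TZVP plus 1.0 kcal/mol stands for the one at ωB97M-V/def2-TZVP, allowing 0.4 kcal/mol (how far the span above reaches from its median); that margin is on the change of level alone. This step by the rule: -1.0 kcal/mol plus 1.0 kcal/mol comes to 0.0 kcal/mol, against -0.4 kcal/mol at ωB97M-V/def2-TZVP; 0.4 kcal/mol apart, inside the margin.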